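In `C[S:4]C`, dimethyl sulfide, S4 carries two methyl groups. In `[F:2][CH:9]1CCCC1`, a five-membered carbon ring, C9 bears F2 and one hydrogen, and it stands between two ring methylene groups. The reaction as drawn is `C[S:4]C.C1CC[CH:9]([F:2])C1>>C[S+:4](C)[CH:9]1CCCC1.[F-:2]`.

As drawn, from left to right, this step is a bimolecular alkylation of a sulfide by an alkyl halide to a sulfonium salt. S4-C9 forms and C9-F2 breaks. Two neutral partners give a sulfonium cation and a fluoride anion.

The forecaster reasoned that fluoride would be a poor leaving group because the carbon-fluorine bond would be strong and short. A neutral sulfide was thought to be a moderate nucleophile at best. The forecaster judged that flattening the ring carbon would add to the cost. The forecaster argued that separating charge from two neutral partners should cost energy as well. These features were expected to push the barrier up. Because the leaving group would be so reluctant, the transition state should be late. The forecaster reasoned that the carbon-fluorine bond would have to stretch substantially before the sulfur-carbon bond could compensate. The carbon-fluorine change should therefore come first, with the sulfur nucleophile lagging behind. The forecaster concluded that both changes would run as one continuous motion through a single transition state, with no intermediate.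

Unless the sentence names something else, read every energy as electronic energy at B3LYP-D3(BJ)/ma-def2-SVP (with p functions on hydrogen) in a conductor-like polarizable continuum model of acetonitrile and every barrier as measured from the complex of the two partners; the geometries were optimised in that medium too. Bond orders are Wiberg bond orders in the IAO basis and charges are IAO charges. The atoms to watch along the path are S4, C9 and F2. 2% into the stretch of the path in which the bonds change, the electronic energy at B3LYP-D3(BJ)/ma-def2-SVP (with p functions on hydrogen) in a conductor-like polarizable continuum model of acetonitrile stands at 9.0 kcal/mol above the complex of the two partners; S4-C9 is 2.95 Å long (bond order 0.03), C9-F2 is 1.55 Å long (0.74).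

Do S4-C9 and C9-F2 change together or one after the other? The blind forecast that C9-F2 would change before S4-C9 along the path holds: along the path S4-C9 lags behind C9-F2. C9-F2 reaches half of its change at 36% of the stretch of the path in which the bonds change, while S4-C9 reaches half of its change at 59% of that stretch.

How high is the climb? The calculation returns a barrier that comes to 39.0 kcal/mol above the complex of the two partners, in electronic energy at ωB97M-V/def2-TZVP//B3LYP-D3(BJ)/ma-def2-SVP (with p functions on hydrogen) in a conductor-like polarizable continuum model of acetonitrile. The profile itself has a barrier that comes to 30.8 kcal/mol above the complex of the two partners, in electronic energy at B3LYP-D3(BJ)/ma-def2-SVP (with p functions on hydrogen) in a conductor-like polarizable continuum model of acetonitrile. The blind forecast of 38.0 kcal/mol for the barrier in electronic energy above the complex of the two partners at B3LYP-D3(BJ)/ma-def2-SVP (with p functions on hydrogen) in a conductor-like polarizable continuum model of acetonitrile was 7.2 kcal/mol too high. On the shape of the profile, the blind forecast that the path would run in one stage holds: the path has a single stage.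

Where does the transition state lie? 54% of the stretch of the path in which the bonds change lies before the transition state. The blind forecast that the transition state would be late does not hold: judged by how far the bond changes have come at the transition state, 60% on average (under 40% early, over 60% late), the transition state is central; the per cent of the stretch says where it lies on the way, which is another measure. C9-F2 is further along than S4-C9 at the transition state.

Back at S4, C9 and F2, 54% into the stretch of the path in which the bonds change, the electronic energy at B3LYP-D3(BJ)/ma-def2-SVP (with p functions on hydrogen) in a conductor-like polarizable continuum model of acetonitrile stands at 30.8 kcal/mol above the complex of the two partners; S4-C9 is 2.47 Å long (bond order 0.42), C9-F2 is 2.17 Å long (0.23). The point at 54% of that stretch is not the path's end: its energy stands 21.3 kcal/mol above the minimum at the product end of the path. The calculation gives a reaction energy that comes to 9.5 kcal/mol between the minima at the two ends of the path, in electronic energy at B3LYP-D3(BJ)/ma-def2-SVP (with p functions on hydrogen) in a conductor-like polarizable continuum model of acetonitrile.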